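`C/[C:4](=[CH:6]/[CH:7]=[N:1]/c1ccco1)[O:2][SiH:9](C)C`

Note to self: structures before energies. The silicon Si9 carries one hydrogen and two methyl groups, and in the reactant it is bonded to O2. O2 sits on C4, which also bears a methyl group and is double-bonded to C6. C6 is joined to C7, and C7 is double-bonded to N1. N1 carries a furan ring, attached through the ring carbon next to the ring oxygen. So the chain runs O2, C4, C6, C7, N1, with the silyl group at the oxygen end. Drawn in full, with labels: `C/[C:4](=[CH:6]/[CH:7]=[N:1]/c1ccco1)[O:2][SiH:9](C)C>>C[C:4](/[CH:6]=[CH:7]\[N:1](c1ccco1)[SiH:9](C)C)=[O:2]`.

As drawn, from left to right, this step is a 1,5-shift of a silyl group from oxygen to nitrogen.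

Reading the two sides against each other: N1-Si9 forms and O2-Si9 breaks. C4-O2 rises to a double bond and C7-C6 rises to a double bond, while C6-C4 drops to a single bond and N1-C7 drops to a single bond. The methyl group on C4 and the furan ring on N1 stay where they are.

The saddle point and the minima on both sides were optimised at B3LYP-D3(BJ)/def2-SVP, and every other level here is a single point on those geometries. How high is the barrier at each level, and how far does the number differ from one level to the next? For everything below, the level is B3LYP-D3(BJ)/def2-SVP in the gas phase and the energies are given in electronic energy, unless something else is named; a barrier is counted from the reactant at its lowest located minimum.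

Shifts get noted down ahead of the barriers. In the calculation, in electronic energy in the gas phase, the change from B3LYP-D3(BJ)/def2-SVP to B3LYP/6-31G(d)//B3LYP-D3(BJ)/def2-SVP raises the barrier, counted from the reactant at its lowest located minimum, by 1.5 kcal/mol. Next, in electronic energy in the gas phase, the change from B3LYP-D3(BJ)/def2-SVP to PBE0-D3(BJ)/def2-TZVP//B3LYP-D3(BJ)/def2-SVP lowers the barrier, counted from the reactant at its lowest located minimum, by 1.3 kcal/mol.

What are the barriers themselves, level by level? As computed, the barrier in electronic energy above the reactant at its lowest located minimum in the gas phase, always with the saddle point and the minima on both sides as optimised at B3LYP-D3(BJ)/def2-SVP, comes to 8.0 kcal/mol at B3LYP-D3(BJ)/def2-SVP, 9.5 kcal/mol at B3LYP/6-31G(d), 7.0 kcal/mol at M06-2X/6-31G(d) and 6.7 kcal/mol at PBE0-D3(BJ)/def2-TZVP.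

Now the reactant against the product, level by level, in the same order. The geometry's own level has a 4.7 kcal/mol reaction energy in electronic energy between the separate, relaxed molecules of the two sides at B3LYP-D3(BJ)/def2-SVP in the gas phase. Beside it goes a 7.4 kcal/mol reaction energy in electronic energy between the separate, relaxed molecules of the two sides at B3LYP/6-31G(d)//B3LYP-D3(BJ)/def2-SVP in the gas phase. Then comes a 4.1 kcal/mol reaction energy in electronic energy between the separate, relaxed molecules of the two sides at M06-2X/6-31G(d)//B3LYP-D3(BJ)/def2-SVP in the gas phase. The list closes with a 4.6 kcal/mol reaction energy in electronic energy between the separate, relaxed molecules of the two sides at PBE0-D3(BJ)/def2-TZVP//B3LYP-D3(BJ)/def2-SVP in the gas phase.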